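What does this ring break apart into, and which bonds change on the way?

Start with what sits at the reacting atoms in the step `C[C:2]1=[C:8](c2ccc(F)cc2)[CH2:6][N:1]=[N:3][CH2:4]1>>C[C:2]([C:8](c1ccc(F)cc1)=[CH2:6])=[CH2:4].[N:1]#[N:3]`: C4 and C6 are methylene carbons, each with two hydrogens and a bond to nitrogen, while next to them C2 bears a methyl group and C8 a fluorophenyl group with its fluorine para to C8.

As drawn, from left to right, this step is a retro-Diels-Alder loss of dinitrogen from a 3,6-dihydropyridazine to a diene.

Now take the molecules one at a time. The reactant is a six-membered ring. Its two nitrogens, N1 and N3, are joined by a double bond and carry neither hydrogen nor substituent. C2 and C8 share the ring's other double bond. C6 links C8 to N1, and C4 links C2 to N3.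

The product side holds two separate molecules: dinitrogen, `N#N`, and the open-chain diene `[CH2:4]=[C:2](C)[C:8](=[CH2:6])c1ccc(F)cc1`, whose carbon chain runs C4, C2, C8, C6 with a methylene group at each end.

Two bonds break: C6-N1 and C4-N3. C6-C8 rises to a double bond, and C2-C4 rises to a double bond. C8-C2 drops to a single bond. N3-N1 rises to a triple bond.

All energies are electronic energies in the gas phase; only the level of the energy changes: the geometries are those of B3LYP-D3(BJ)/def2-SVP; reaction energies are differences between the separate, relaxed molecules of the two sides. This step's reaction energy is -32.7 kcal/mol at B3LYP/def2-SVP and -29.0 kcal/mol at B3LYP-D3(BJ)/def2-SVP; that is a shift of +3.7 kcal/mol. For this class (345 counted steps), the same change of level shifts the reaction energy by +3.9 kcal/mol in the median, by +3.3 kcal/mol to +5.6 kcal/mol in eight of ten; this step is among those counted and lies inside that span. With a further step of this class in hand, add 3.9 kcal/mol to its reaction energy at B3LYP/def2-SVP to estimate the one at B3LYP-D3(BJ)/def2-SVP, usually to within 1.7 kcal/mol (how far the span above reaches from its median); it is the shift's spread that the margin measures: how near either level comes to the true value is another matter. Worked on this step, -32.7 kcal/mol plus 3.9 kcal/mol makes -28.8 kcal/mol; the calculation at B3LYP-D3(BJ)/def2-SVP has -29.0 kcal/mol, 0.2 kcal/mol away, inside the margin.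

How often such an estimate holds was counted on some computed cases of the class; for further cases it may hold less often.

B3LYP-D3(BJ)/def2-SVP puts this step's reaction energy too high: on the same geometries ωB97M-V/def2-TZVP gives -34.8 kcal/mol.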